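`C/[N+:4]([CH2-:2])=[CH:3]/C.CO[C:6]#[C:1]C>>CO[C:6]1=[C:1](C)[CH2:2][N:4](C)[C@H:3]1C`

`C/[N+:4]([CH2-:2])=[CH:3]/C.C[C:1]#[C:6]C(F)(F)F>>C[N:4]1[CH2:2][C:1](C)=[C:6](C(F)(F)F)[C@@H:3]1C`

One class holds both reactions shown: taken from left to right as drawn, either one is a 1,3-dipolar cycloaddition of an azomethine ylide to an alkyne.

The methoxy member and the trifluoromethyl member share one left-hand partner, the azomethine ylide, in which N4 carries a methyl group, a double bond to C3 and a single bond to the methylene end C2, with a positive formal charge on N4 and a negative one on C2; C3 bears a methyl group. The other left-hand partner in each is an alkyne with the triple bond C6-C1 and a methyl group on C1. On the right-hand side of each stands one product, a five-membered ring of C6, C1, C2, N4 and C3 that carries no formal charges. The right-hand side has two bonds that the left-hand side has not: C3-C6 and C2-C1. No pair of atoms loses its bond outright; C3-N4 drops to a single bond, and C6-C1, triple on the left, is double on the right. The one changed group stands on C6: the methoxy member has a methoxy group there, the trifluoromethyl member a trifluoromethyl group. On each side of each reaction that group is attached directly to C6, an atom of the new bond C3-C6 and of C6-C1.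

Lower means further towards the negative; at 1.0 kcal/mol or less apart, two reaction energies are too close to call; right-hand side less left-hand side, taken between the separate, relaxed molecules of the two sides: that is either member's reaction energy; gas phase and electronic energy are common to the four reaction energies; the four numbers rest on the structures optimised at B3LYP-D3(BJ)/def2-SVP.

The methoxy member's reaction energy at M06-2X/def2-TZVP amounts to -86.1 kcal/mol, the trifluoromethyl member's to -84.5 kcal/mol: a difference of 1.6 kcal/mol, and the methoxy member lies lower.

At ωB97M-V/def2-TZVP, -92.0 kcal/mol is computed as the reaction energy of the methoxy member, -89.5 kcal/mol as that of the trifluoromethyl member, so that the methoxy member lies 2.5 kcal/mol lower.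

Subtracting the methoxy member's reaction energy from the trifluoromethyl member's gives the energy of a formal exchange: the trifluoromethyl member's reaction forwards, the methoxy member's backwards.

From M06-2X/def2-TZVP to ωB97M-V/def2-TZVP, -5.9 kcal/mol is the shift of the methoxy member's reaction energy and -5.0 kcal/mol that of the trifluoromethyl member's; the difference reads +1.6 kcal/mol at M06-2X/def2-TZVP and +2.5 kcal/mol at ωB97M-V/def2-TZVP and so changes by 0.9 kcal/mol.

For 545 pairs from 374 reactions of the class, 0.3 kcal/mol is the median size of a difference's change, 5.4 kcal/mol that of a reaction energy's shift; in eight pairs out of ten the change is 0.9 kcal/mol or less; ranking is possible at M06-2X/def2-TZVP for 467 pairs: at ωB97M-V/def2-TZVP the ranking comes out the same in 461, opposite in none, too close to call in 6; this pair was itself counted.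

On a further pair from this class, take the difference as it stands at M06-2X/def2-TZVP and use that value at ωB97M-V/def2-TZVP: eight pairs out of ten stay within 0.9 kcal/mol; the ranking is kept in 461 of 467 ranked pairs; the 0.3 kcal/mol of a difference compares with 5.4 kcal/mol for a reaction energy on its own: at least double; the 0.9 kcal/mol reflects how the differences scatter, not how accurate either level is.

In this pair the difference changes by 0.9 kcal/mol, within the rule's 0.9 kcal/mol; the ranking is the same both times: the methoxy member lies lower at M06-2X/def2-TZVP and at ωB97M-V/def2-TZVP.

How often such an estimate holds was counted on some computed cases of the class; for further cases it may hold less often.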